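`c1[cH:12][c:10]([c:4](-[c:1]2[c:6](ccc[cH:2]2)-[c:3]2ccccc2)[cH:8]c1)[CH:5]=[C:11]=CCN1CCC[C@@H](C(O)=O)C1`

Look first at the neighbours of the C4-C1 bond in this piperidine acid, whose ring nitrogen carries a chain with an allene that ends on a benzene ring: `c1[cH:12][c:10]([c:4](-[c:1]2[c:6](ccc[cH:2]2)-[c:3]2ccccc2)[cH:8]c1)[CH:5]=[C:11]=CCN1CCC[C@@H](C(O)=O)C1`. Around C4-C1, C6 bears an aryl ring, C2 bears a hydrogen, C10 bears an alkene or imine carbon and C8 bears a hydrogen. The ring holding C4 and C10 joins the ring holding C1 and C6, and a phenyl ring hangs from C6 through C3, which makes a row of three aromatic rings. The piperidine and its acid group sit far out along the chain, away from the turning bond. Behind both geometries and energies stands OrbMol v2, a neural network potential. Start and end share one drawing, and every bond stays in place. The drawing leaves several questions open: how far from a common plane do the ring pair rest, which atoms meet as they go through, how tight do those meetings get, do the neighbouring groups join in, and what does the passage cost? What happens here is a biaryl-type turn through the plane. In the flat form C10 lines up with C2, and C8 with C6. Now the shape at each stop. The twist about C4-C1 moves from about 65° in the first minimum to 1° at the transition state and to about 65° in the second minimum. The dihedral angle C10-C4-C1-C6 measures 179° at the transition state. Next, the contacts along each edge of the ring pair. Where C10 passes C2, H5···H2 closes to 2.02 Å in the transition state, and on the edge where C8 faces C6, the closest contact at the saddle point is H8···C3 at 2.12 Å. Then the bond itself. C4-C1 reads 1.51 Å at the transition state, against 1.49 Å in the first minimum and 1.49 Å in the second minimum. The potential was trained to match ωB97M-V/def2-TZVPD. The neighbours join in along the path. The group joined through C5-C10 turns as well, and C6-C3 turns as well on the way. Now the cost. The scale is gas-phase electronic energy, from the starting form, if nothing else is said. The path crosses a saddle point 18.2 kcal/mol above the start in electronic energy, and the thermal count gives 19.5 kcal/mol as the free energy of activation at 298 K (Grimme's treatment of low modes). The path was followed from one initial conformer. End minus start comes to 0.4 kcal/mol in electronic energy, and the two count as level, and in free energy at 298 K the end lies at 0.3 kcal/mol against the start. One route remains outside this note. The passage with C10 facing C6 was not computed.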